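Student: How high is the barrier for this trifluoroacetyl bicycle to fall apart into furan and an alkyne, and how far have the bonds come at its transition state?

Tutor: Let us begin with what the forecaster could see, and what it could not. It had the structures, the bonds that change, the level, the medium and the question. It had no number of the calculation: no energy, no length, no bond order. So we read the drawing the way it had to.

The step as drawn is `O=C(C(F)(F)F)[C:3]1=[CH:1][C@@H:2]2O[C@H:4]1[CH:7]=[CH:9]2>>O=C(C(F)(F)F)[C:3]#[CH:1].o1[cH:2][cH:9][cH:7][cH:4]1`.

As drawn, from left to right, this step is a retro-Diels-Alder loss of an alkyne from a 7-oxanorbornadiene to a furan.

In the bicycle, C2 and C4 are the bridgehead carbons, and each of them is bonded to the ring oxygen. C1 and C3 are joined by one double bond, C7 and C9 by the other. The trifluoroacetyl group stands on C3, and C1 carries a hydrogen. Two bonds break, C2-C1 and C4-C3. What remains of C1 and C3 leaves as the alkyne with its ketone, and C2, C9, C7, C4 and the oxygen end up as the furan ring.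

The forecaster reasoned that the regained furan ring and the conjugated ketone-alkyne unit would make the fragmentation thermodynamically comfortable. It expected the trifluoroacetyl group on C3 to ease the barrier further by stabilizing partial charge at the alkyne end of the transition state. The forecaster judged that these two features should set the height of the barrier.

The forecaster argued that the ketone would make the two breaking bonds uneven. It reasoned that C4-C3 should be the further broken at the transition state because C3 carries the carbonyl. It expected C2-C1 to stay the shorter of the two. The forecaster assumed that one activating group would leave the concerted path intact and keep the gap between the bonds limited. The forecaster pictured both bonds stretched and the furan ring only partly flattened. It concluded that the transition state would be central.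

Now to the calculation. For the energies, what follows is electronic energy at B3LYP-D3(BJ)/def2-TZVP on geometries from B3LYP-D3(BJ)/def2-SVP in the gas phase wherever nothing else is named, with each barrier counted from the minimum at the reactant end of the path. The calculation gives a barrier of 28.1 kcal/mol in electronic energy above the minimum at the reactant end of the path at B3LYP-D3(BJ)/def2-TZVP//B3LYP-D3(BJ)/def2-SVP in the gas phase. The blind forecast of 27.0 kcal/mol for the barrier in electronic energy above the minimum at the reactant end of the path at B3LYP-D3(BJ)/def2-TZVP//B3LYP-D3(BJ)/def2-SVP in the gas phase was 1.1 kcal/mol too low, which counts as a hit. The step as a whole carries a reaction energy of 10.3 kcal/mol in electronic energy between the minima at the two ends of the path at B3LYP-D3(BJ)/def2-TZVP//B3LYP-D3(BJ)/def2-SVP in the gas phase. In electronic energy at this level, the fragmentation is uphill, and so less comfortable than the forecaster expected.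

Next comes the geometry, one breaking bond at a time. Take the bond to the methine carbon: the optimised structures have C2-C1 at 1.54 Å at the reactant end of the path and C2-C1 at 1.73 Å at the transition state. The forecast of 2.12 Å for C2-C1 was 0.39 Å too long. Turning to the bond at the carbon that bears the ketone, the path runs from C4-C3 at 1.56 Å at the reactant end of the path to C4-C3 at 2.60 Å at the transition state. The forecast of 2.28 Å for C4-C3 was 0.32 Å too short.

To say how far each bond has come, note that by bond order is meant the Wiberg bond order in the IAO basis, by charge the IAO charge, at B3LYP-D3(BJ)/def2-SVP. The transition state has C2-C1 with a bond order of 0.68 at the transition state and C4-C3 with a bond order of 0.20. C2-C1 has covered 31% of the way to its product bond order, and C4-C3 has covered 79% of the way to its product bond order. Along the path C2-C1 lags behind C4-C3. Around the ring, the same structure has C2-C9 with a bond order of 1.16 at the transition state, C7-C4 with a bond order of 1.34 and C9-C7 with a bond order of 1.56. The unit that leaves as the alkyne has C3-C1 with a bond order of 2.20. Over the whole path, the path runs in two stages through a single transition state, with no minimum between them. Counting both breaking bonds, the two breaking bonds have made 55% of their change in bond order on average at the transition state, and the structure has a synchronicity of 0.56 at the transition state.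

Where does that place the saddle point on the path? The blind forecast that the transition state would be central holds: the saddle point is central. On the same geometries the more reliable ωB97M-V/def2-TZVP gives this step a barrier of 39.0 kcal/mol and a reaction energy of +17.2 kcal/mol.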